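`C[C:7]1=[N:2]N[C:4](N)=[N:1]C1`

Notes to self on the bonds in this step. C4-N2 forms and C7-N1 forms. In the same step C4-N1 drops to a single bond and C7-N2 drops to a single bond. Nothing is cut outright; the drawing only trades two double bonds for two new single bonds.

The reactant is `C[C:7]1=[N:2]N[C:4](N)=[N:1]C1`, a six-membered ring. C7 carries the methyl group and is double bonded to N2. N2 is tied to a ring nitrogen that bears a hydrogen, and that nitrogen is tied to C4. C4 carries the amino group and is double bonded to N1. N1 is linked through a methylene carbon to C7, which completes the ring. The product is `C[C:7]12C[N:1]1[C:4]1(N)N[N:2]12`. There N1, the methylene carbon and C7 make a three-membered ring, and so do C4, the ring nitrogen with the hydrogen, and N2. The four reacting atoms C7, N2, C4 and N1 make the ring in the middle, so the two double bonds have joined across the old ring. At the transition state the reacting atoms form a ring of four atoms.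

Questions I want answered while walking the path. Where do the two pairs of atoms stand at the start of the stretch in which the bonds change, and what is the energy there? Where on that stretch does the transition state lie? Do the two new bonds change together or one after the other? How high is the barrier?

Conventions, stated once so I can trust the numbers when I reread this: unless something else is named, an energy here is an electronic energy at B3LYP-D3(BJ)/def2-SVP in the gas phase, and a barrier is counted from the minimum at the reactant end of the path. Also, the bond orders are of Wiberg's kind, in the IAO basis and the charges are IAO charges.

Start at the reactant end and look at the two carbon-nitrogen contacts across the ring. In the calculation, 2% into the stretch of the path in which the bonds change, the electronic energy at B3LYP-D3(BJ)/def2-SVP in the gas phase stands at 46.6 kcal/mol above the minimum at the reactant end of the path; C4-N2 is 2.20 Å long (bond order 0.04), C7-N1 is 1.97 Å long (0.13).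

Next thing to look at is the top of the profile, with the same two contacts and their bond orders side by side. Where is it? The transition state comes at 64% of the stretch of the path in which the bonds change. At that point of the path the same quantities can be read again: 64% into the stretch of the path in which the bonds change, the electronic energy at B3LYP-D3(BJ)/def2-SVP in the gas phase stands at 96.4 kcal/mol above the minimum at the reactant end of the path; C4-N2 is 1.91 Å long (bond order 0.35), C7-N1 is 1.53 Å long (0.78).

That leaves the question of sequence for the two contacts. The computed path settles it: along the path C4-N2 lags behind C7-N1.

Now the height. The path's own top corresponds to a 96.4 kcal/mol barrier in electronic energy above the minimum at the reactant end of the path at B3LYP-D3(BJ)/def2-SVP in the gas phase. Single points on the same geometries give an 88.5 kcal/mol barrier in electronic energy above the minimum at the reactant end of the path at ωB97M-V/def2-TZVP//B3LYP-D3(BJ)/def2-SVP in the gas phase.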